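I start at the reactant end of the path and read what is drawn. The step is `CC(=O)Oc1ccc(/[N:5]=[C:8](\C)[N:6]=[N+:9]=[N-:3])cc1>>CC(=O)Oc1ccc(-[n:5]2[c:8](C)[n:6][n:9][n:3]2)cc1`. On the left, a benzene ring carries an acetate ester group at one position and N5 at the opposite position. N5 is double-bonded to C8. C8 carries a methyl group and is single-bonded to N6. From N6 the chain runs on through N9 to N3. N9 has a formal positive charge and N3 a formal negative charge. N3 carries nothing further. I write the chain out once: N5, C8, N6, N9, N3. That is five atoms, with N5 at one end and N3 at the other.

Now the right side. The product holds a five-membered ring of four nitrogens and one carbon. In the drawn product the ring runs N5, C8, N6, N9, N3 and back to N5. The methyl group stays on C8, and the benzene ring stays on N5. Nothing changes at the ester group as drawn. That settles the atoms.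

As drawn, from left to right, this step is an azide-tetrazole ring closure.

Now the bonds. One bond forms, N5-N3, and it closes the ring. Three others stay bonds and change in order: C8-N6 gains bond order, while N5-C8 and N9-N3 lose it. I want numbers for this, and I fix the terms now. Bond orders are Wiberg bond orders in the IAO basis. Energies come next, and they need their terms too. Barriers are counted from the minimum at the reactant end of the path; unless something else is named they are given in electronic energy, in the gas phase, at B3LYP-D3(BJ)/def2-SVP.

I follow the path forward from here. The bond I watch is N5-N3. 25% into the stretch of the path in which the bonds change, the electronic energy at B3LYP-D3(BJ)/def2-SVP in the gas phase stands at 13.8 kcal/mol above the minimum at the reactant end of the path; N5-N3 is 2.25 Å long (bond order 0.26).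

Where does the transition state lie? The transition state lies at 33% of the stretch of the path in which the bonds change. Judged by how far the bond changes have come, the transition state is early.

How high does that saddle point stand? The calculation gives a 14.1 kcal/mol barrier in electronic energy above the minimum at the reactant end of the path at B3LYP-D3(BJ)/def2-SVP in the gas phase. Beside it stands a 14.9 kcal/mol barrier in electronic energy above the minimum at the reactant end of the path at ωB97M-V/def2-TZVP//B3LYP-D3(BJ)/def2-SVP in the gas phase.

In how many stages does the path run? The path runs in one stage.

At what point does the new bond reach the midpoint of its change? N5-N3 reaches half of its change at 58% of the stretch of the path in which the bonds change.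

I stay with N5 and N3 and move on along the path. 95% into the stretch of the path in which the bonds change, the electronic energy at B3LYP-D3(BJ)/def2-SVP in the gas phase stands at 4.6 kcal/mol below the minimum at the reactant end of the path; N5-N3 is 1.46 Å long (bond order 1.08). The point at 95% of that stretch is not the path's end: its energy stands 7.4 kcal/mol above the minimum at the product end of the path. The step comes out with a -12.0 kcal/mol reaction energy in electronic energy between the minima at the two ends of the path at B3LYP-D3(BJ)/def2-SVP in the gas phase.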